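Take the drawing as it stands: `Cl[c:2]1nc[cH:5][n:4][n:8]1.COC(C[C:6]#[CH:7])OC>>COC(C[c:6]1[c:2](Cl)nc[cH:5][cH:7]1)OC.[N:4]#[N:8]`. The molecule `Cl[c:2]1nc[cH:5][n:4][n:8]1` is a six-membered ring with three nitrogens. In it, C2 carries the chlorine and is bonded to N8, C5 carries a hydrogen and is bonded to N4, and N4 is bonded to N8. In `[CH:7]#[C:6]CC(OC)OC`, C7 is the alkyne carbon with the hydrogen, and C6 carries a methylene group leading on to a carbon with two methoxy groups. Two bonds form, C2-C6 and C5-C7. Two break, C2-N8 and N4-C5, and N4 and N8 leave as `N#N`.

The step drawn here, read from left to right, is a Diels-Alder reaction of a triazine or pyridazine with an alkyne in which dinitrogen leaves in the same kinetic step. From the saddle point the path followed at this level leads down to the aromatic ring and dinitrogen and passes the bicyclic adduct's geometry without stopping at a minimum.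

What has to be known now? How high is the saddle point, and what kind of energy does that height refer to? One convention comes ahead of any number: unless something else is named, barriers are counted from the separated molecules and given in electronic energy, in the gas phase, at ωB97M-V/def2-TZVP//B3LYP-D3(BJ)/def2-SVP. On that count the step has a 23.0 kcal/mol barrier in electronic energy above the separated molecules at ωB97M-V/def2-TZVP//B3LYP-D3(BJ)/def2-SVP in the gas phase.

Is a bare electronic number enough? It leaves the vibrations out. With them, the calculation shows a 23.6 kcal/mol barrier in electronic energy with zero-point energy above the separated molecules at ωB97M-V/def2-TZVP//B3LYP-D3(BJ)/def2-SVP in the gas phase. What about enthalpy? Here the step has a 23.2 kcal/mol barrier in enthalpy above the separated molecules at ωB97M-V/def2-TZVP//B3LYP-D3(BJ)/def2-SVP in the gas phase. And free energy? The harmonic count brings a 36.6 kcal/mol barrier in free energy (harmonic, 1 atm) above the separated molecules at ωB97M-V/def2-TZVP//B3LYP-D3(BJ)/def2-SVP in the gas phase.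

Can the soft vibrations be left as harmonic oscillators? The treatment of low modes after Grimme gives each vibration an entropy between that of a harmonic oscillator and that of a free rotor, the closer to the rotor the softer the vibration, and it keeps zero-point energy and enthalpy harmonic. That treatment brings a 37.6 kcal/mol barrier in free energy (low modes after Grimme, 1 atm) above the separated molecules at ωB97M-V/def2-TZVP//B3LYP-D3(BJ)/def2-SVP in the gas phase.

One question remains: which standard state is meant? The harmonic count, taken at the other standard state, comes to a 34.7 kcal/mol barrier in free energy (harmonic, 1 M) above the separated molecules at ωB97M-V/def2-TZVP//B3LYP-D3(BJ)/def2-SVP in the gas phase. The treatment after Grimme comes to a 35.8 kcal/mol barrier in free energy (low modes after Grimme, 1 M) above the separated molecules at ωB97M-V/def2-TZVP//B3LYP-D3(BJ)/def2-SVP in the gas phase.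

Where does the step lead? The path ends with a -98.1 kcal/mol reaction energy in electronic energy between the minima at the two ends of the path at B3LYP-D3(BJ)/def2-SVP in the gas phase. The step closes on a -100.0 kcal/mol reaction energy in electronic energy between the minima at the two ends of the path at ωB97M-V/def2-TZVP//B3LYP-D3(BJ)/def2-SVP in the gas phase.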